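Consider the fragmentation `[H]/[N:9]=[N:3]/[CH2:4][C:7](C)(N)[CH:8](C)C>>C[C:8](C)=[C:7](C)N.[NH2:9][N:3]=[CH2:4]`, in which one molecule gives two. How high is the barrier, and what is the reaction energy? The answer is wanted in the following convention. The RGD1 data set gives the saddle point and the energies: electronic energies at B3LYP-D3/TZVP in the gas phase, each side as the set optimised it, each molecule on its own. Ours, on the set's geometries, are the bond orders (Wiberg, IAO basis) and the IAO charges, at B3LYP-D3(BJ)/def2-SVP. The set assigned the saddle point to this reaction with a trained classifier, and it reports no path followed from it at a DFT level.

What does the reactant look like? A diazene unit N9-N3, drawn as a double bond, hangs on the methylene carbon C4. C4 is bonded to C7, which bears a methyl and an amino group. C7 is bonded to C8, which carries two methyl groups and the hydrogen H8.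

Which bonds change? In the products the former H8 sits on N9, so N9-H8 forms and C8-H8 breaks. The two products share no bond, so C7-C4 breaks. In the drawn structures C7-C8 rises to a double bond, C4-N3 rises to a double bond, and N9-N3 drops to a single bond.

What kind of transition state does this give? The reacting atoms H8, C8, C7, C4, N3 and N9 form a ring of six atoms.

How do the three forming and breaking bonds stand at the saddle point? The optimised structure has 1.49 Å for N9-H8 and 1.23 Å for C8-H8 and 2.51 Å for C7-C4 at the transition state. On the two breaking bonds, the bond order of C8-H8 at the transition state, 0.58, is larger than that of C7-C4, 0.23.

How far has each bond come? On the carbon-carbon bond, C7-C4 has made 76% of its change in bond order at the transition state. On the hydrogen's two bonds, N9-H8 has made 34% of its change in bond order, and C8-H8 has made 37% of its change in bond order. Across the set, the three forming and breaking bonds have made 49% of their change in bond order on average, and this is a central transition state.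

How high is the saddle point? The calculation finds a barrier of 38.2 kcal/mol above the reactant.

Where do the two products lie? The computed result is a 12.1 kcal/mol reaction energy.

What does the way back cost? For the back reaction there is a reverse barrier above the separate products that comes to 26.1 kcal/mol.

The answer: a barrier of 38.2 kcal/mol above the reactant at B3LYP-D3/TZVP; a reaction energy of 12.1 kcal/mol at B3LYP-D3/TZVP.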